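Which bonds have to be made and broken in `C[C:5]#[N+:9][CH-:8]/[CH:10]=[C:2](/c1ccccc1)[CH3:1]>>C/[CH:5]=[N:9]/[CH:8]=[CH:10]\[C:2](c1ccccc1)=[CH2:1]`? H1-C5 forms and H1-C1 breaks. As drawn, from left to right, this step is a [1,6] shift of hydrogen from a methyl group, cis to the dipole on the far carbon of the vinyl group, to the nitrile carbon of a C-vinyl nitrile ylide, giving a 2-azatriene.

What do you have on the left? Start at C5: it bears a methyl group and a triple bond to N9, and N9 carries the formal positive charge. N9 is bonded to C8, a carbon with one hydrogen and the formal negative charge. From C8 you go on to C10, which also has one hydrogen and a double bond to C2. What does C2 bear? A phenyl group and the methyl carbon C1, and C1 is the atom that holds H1.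

What is new on the right? The product carries no formal charges. C5 now bears the former H1 and its methyl group, and it has a double bond to N9. C10-C8 rises to a double bond, C2-C10 drops to a single bond, and C1-C2 rises to a double bond, which leaves C1 as a methylene end.

Barriers from the reactant at its lowest located minimum, in electronic energy, in the gas phase, on geometries optimised at B3LYP-D3(BJ)/def2-SVP. At B3LYP/def2-SVP this step's barrier is 14.7 kcal/mol, at B3LYP-D3(BJ)/def2-SVP 12.4 kcal/mol: a move by -2.3 kcal/mol. Computed alike, 166 steps of its class show a median move of -1.9 kcal/mol; between -3.2 kcal/mol and -0.7 kcal/mol fall eight of ten moves: this step lies inside that span. Take what B3LYP/def2-SVP gives for the barrier of a next step computed alike, add the class's median, and the result estimates the B3LYP-D3(BJ)/def2-SVP barrier within an allowance of 1.3 kcal/mol: among the steps counted the allowance covered eight of ten or more. By themselves this step's two barriers differ by 2.3 kcal/mol; after the median is added the sum, 12.8 kcal/mol, stands 0.4 kcal/mol away, within the allowance. This step is one of the 166 steps counted.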